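Two molecules, one drawing: `C[NH:5][C:3]#[N:1].C[CH:4](C)[CH2:11][OH:6]>>C[CH2:4]C.[O:6]=[CH2:11].C[N:5]=[C:3]=[NH:1]`.

The forecaster thought at once of a concerted, cyclic group transfer. It expected both molecules to come apart in one event.

I read the drawing myself before going on. Partner A is `C[NH:5][C:3]#[N:1]`, which bears N1, H5, C3 and N5, and partner B is `C[CH:4](C)[CH2:11][OH:6]`, which bears C4, O6, H6 and C11. H5 sits on N5 in partner A and ends on C4. So C4-H5 forms and N5-H5 breaks. H6 sits on O6 in partner B and ends on N1. So H6-N1 forms and O6-H6 breaks. C4-C11 breaks as well. C11-O6 rises to a double bond. N5-C3 rises to a double bond, and C3-N1 drops to a double bond. The reacting atoms form a ring of eight atoms: H5, N5, C3, N1, H6, O6, C11 and C4.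

Now the forecast of the height. The forecaster judged such a fragmentation expensive. It reasoned that C4-C11 was an unactivated sigma bond. It thought the two methyl groups on C4 would stabilise a developing radical or cation only weakly. The forecaster assumed N5 to be only modestly acidic. It judged N1 a weak base. It expected the barrier to come mainly from synchronising so many motions in a floppy ring. The forecaster reasoned from these points to a figure for the barrier.

Then the forecast of the shape. The forecaster expected C4-C11 to be stretched beyond a normal single bond and still unsevered at the transition state. It expected H6 to sit about midway between O6 and N1. The forecaster inferred from these two bonds that the transition state would be central.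

I commit to that account and turn to the calculation.

I need energies now. Barriers are counted from the separated molecules; unless something else is named they are given in electronic energy, in the gas phase, at ωB97M-V/def2-TZVP//B3LYP-D3(BJ)/def2-SVP. One figure comes up front: a barrier in electronic energy above the separated molecules at B3LYP-D3(BJ)/def2-SVP in the gas phase that comes to 62.3 kcal/mol. The figure I want stands next: a barrier in electronic energy above the separated molecules at ωB97M-V/def2-TZVP//B3LYP-D3(BJ)/def2-SVP in the gas phase that comes to 71.5 kcal/mol. The blind forecast of 58.0 kcal/mol for the barrier in electronic energy above the separated molecules at ωB97M-V/def2-TZVP//B3LYP-D3(BJ)/def2-SVP in the gas phase lies 13.5 kcal/mol under the calculated value.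

What does it cost to get each partner into shape? The electronic distortion energy of partner B at B3LYP-D3(BJ)/def2-SVP in the gas phase, 62.0 kcal/mol, is larger than that of partner A, 56.8 kcal/mol. Against these stands an electronic interaction energy of -56.6 kcal/mol between the two distorted partners at the transition state at B3LYP-D3(BJ)/def2-SVP in the gas phase. I keep the end of the step in view too, and there I note a reaction energy in electronic energy between the separate, relaxed molecules of the two sides at ωB97M-V/def2-TZVP//B3LYP-D3(BJ)/def2-SVP in the gas phase that comes to 22.0 kcal/mol.

The frontier orbitals get one line. The gap from the HOMO of partner A to the LUMO of partner B at B3LYP-D3(BJ)/def2-SVP, 8.2 eV, is larger than the gap from the HOMO of partner B to the LUMO of partner A at B3LYP-D3(BJ)/def2-SVP, 7.8 eV.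

On to the geometry, and I take the carbon-carbon bond. The optimised structures give C4-C11 measuring 1.54 Å at the reactant end of the path and C4-C11 measuring 2.16 Å at the transition state. The forecast of 2.10 Å for C4-C11 is 0.06 Å shorter than the calculated value and counts as a hit.

Next the hydroxyl group. Here the path has O6-H6 measuring 0.97 Å at the reactant end of the path and O6-H6 measuring 1.06 Å at the transition state. The forecast of 1.25 Å for O6-H6 is 0.19 Å longer than the calculated value.

The two contacts to nitrogen come as a pair. H6-N1 at the transition state, 1.56 Å, and N5-H5, 1.54 Å, are about the same. The new bond at C4 shows C4-H5 measuring 1.29 Å at the transition state and C4-H5 measuring 1.10 Å at the product end of the path.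

What moves at the saddle point? The structure has a single imaginary frequency of 1167i cm-1. N5-H5 makes up 56% of the stretching of the several forming and breaking bonds in the imaginary mode, and C4-H5 makes up 34% of the stretching of the several forming and breaking bonds in the imaginary mode.

Now the accounts of the bonds and atoms. The charges are IAO charges and the bond orders are of Wiberg's kind, in the IAO basis, at B3LYP-D3(BJ)/def2-SVP. At the carbon that receives H5, the calculation sets a charge of -0.09 e on C4 at the reactant end of the path beside a charge of -0.21 e on C4 at the transition state. At the carbon that stays with oxygen, I read a charge of -0.02 e on C11 at the reactant end of the path and a charge of 0.10 e on C11 at the transition state.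

How far has each bond come? N5-H5 stands at 70% of its change in bond order, and C4-C11 stands at 63% of its change in bond order. C4-H5 stands at 53% of its change in bond order. O6-H6 stands at 25% of its change in bond order, and H6-N1 stands at 18% of its change in bond order. Along the path the bonds change in one stage. On average the several forming and breaking bonds stand at 46% of their change in bond order at the transition state, with a synchronicity of 0.74 at the transition state.

The blind forecast that the transition state would be central holds: this is a central transition state.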